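`C[C:6](=O)[C@:3]1(C(F)F)[CH:9]=[CH:4][CH:8]=[CH:1]1`

At the reactant end of the path, C3 is a ring carbon that carries two groups besides its ring neighbours C9 and C1: the acetyl group, joined through its carbonyl carbon C6, and the difluoromethyl group. The five-membered ring runs C3, C9, C4, C8, C1 and back to C3, with double bonds drawn at C9-C4 and C8-C1. C9, C4, C8 and C1 each bear one hydrogen, so C3 is the one ring atom with no hydrogen and no double bond. The step is drawn as `C[C:6](=O)[C@:3]1(C(F)F)[CH:9]=[CH:4][CH:8]=[CH:1]1>>C[C:6](=O)[C@H:9]1[C:3](C(F)F)=[CH:1][CH:8]=[CH:4]1`.

The step drawn here, read from left to right, is a [1,5]-sigmatropic shift of an acyl group around a cyclopentadiene ring.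

Reading the two sides atom by atom, C6-C3 breaks and C6-C9 forms. C3 and C9 stay bonded to each other, and the ring keeps its five members. C9 keeps its hydrogen and now bears the acetyl group as well, with C3 and C4 as its ring neighbours. C3 keeps the difluoromethyl group. C3-C1 rises to a double bond, and so does C4-C8. C9-C4 drops to a single bond, and so does C8-C1.

Energies and bond orders come in from here on. Energies are given in electronic energy at B3LYP-D3(BJ)/def2-SVP in the gas phase, unless something else is named, and a barrier is counted from the minimum at the reactant end of the path. The charges are IAO charges and the bond orders are of Wiberg's kind, in the IAO basis.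

Look at the distances from C6 to C9 and to C3: at 24% of the stretch of the path in which the bonds change the electronic energy at B3LYP-D3(BJ)/def2-SVP in the gas phase is 11.6 kcal/mol above the minimum at the reactant end of the path, with C6-C9 at 2.23 Å (bond order 0.08), C6-C3 at 1.68 Å (0.76).

Where does the transition state lie? The transition state lies at 51% of the stretch of the path in which the bonds change.

How far have the bond changes come at that point? Judged by how far the bond changes have come at the transition state, 49% on average (under 40% early, over 60% late), the transition state is central; the per cent of the stretch says where it lies on the way, which is another measure.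

How high is the barrier? The calculation gives a 22.9 kcal/mol barrier in electronic energy above the minimum at the reactant end of the path at B3LYP-D3(BJ)/def2-SVP in the gas phase. Beside it stands a 26.4 kcal/mol barrier in electronic energy above the minimum at the reactant end of the path at ωB97M-V/def2-TZVP//B3LYP-D3(BJ)/def2-SVP in the gas phase.

The path has a single stage. On the way down from the transition state, look again at the distances from C6 to C9 and to C3: at 97% of the stretch of the path in which the bonds change the electronic energy at B3LYP-D3(BJ)/def2-SVP in the gas phase is 4.6 kcal/mol above the minimum at the reactant end of the path, with C6-C9 at 1.59 Å (bond order 0.85), C6-C3 at 2.32 Å (0.05).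

The point at 97% of that stretch is not the path's end: its energy stands 7.4 kcal/mol above the minimum at the product end of the path. For the whole step there is a -2.8 kcal/mol reaction energy in electronic energy between the minima at the two ends of the path at B3LYP-D3(BJ)/def2-SVP in the gas phase.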